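A methoxy group and a vinyl group sit on one carbon of the reactant, and a dimethylamino group sits on the inner carbon of a terminal alkene: `CO[C@@H:9]([CH:5]=[CH2:8])[O:7][C:1](N(C)C)=[CH2:3]>>CO/[CH:9]=[CH:5]/[CH2:8][CH2:3][C:1](N(C)C)=[O:7]`. As drawn, from left to right, this step is a Claisen-type [3,3]-sigmatropic rearrangement of an allyl vinyl or allyl aryl ether, sulfide or amine. C9 is a stereocentre: it bears a hydrogen, the methoxy group, O7 and the vinyl group, whose inner carbon is C5 and whose methylene end is C8. O7 joins C9 to C1, and C1 bears the dimethylamino group and a double bond to its own methylene end, C3. The reacting atoms make up an open chain of six, C3, C1, O7, C9, C5 and C8, with a double bond at each end and the O7-C9 bond in the middle. The methoxy group stays on C9 and the dimethylamino group stays on C1. One bond forms and one breaks: C3-C8 forms between the two methylene ends, and O7-C9 breaks. C1-O7 rises to a double bond, and so does C9-C5, while C3-C1 and C5-C8 each drop to a single bond. At the saddle point the six reacting atoms form a ring with the shape of a boat. New in the product is a dimethylamide group, with O7 as its carbonyl oxygen, linked to C5 through the two methylene groups C3 and C8. C9 now bears the methoxy group and one hydrogen, and its double bond to C5 is drawn trans, with the methoxy group and the methylene chain on opposite sides. The stereocentre of the reactant is gone. On geometries from B3LYP-D3(BJ)/def2-SVP throughout: electronic energies in the gas phase, with barriers from the reactant at its lowest located minimum. Between B3LYP/def2-SVP and B3LYP-D3(BJ)/def2-SVP this step's barrier moves by -2.7 kcal/mol: from 19.2 kcal/mol to 16.5 kcal/mol. Of its class 2,091 steps are computed alike: for them that move has a median of -3.3 kcal/mol, and eight of ten lie between -5.2 kcal/mol and -1.6 kcal/mol: this step lies inside that span. A next step of this class computed alike: its barrier at B3LYP/def2-SVP plus the class's median, give or take 1.9 kcal/mol, is what to expect at B3LYP-D3(BJ)/def2-SVP: it held in eight of ten or more of these steps. This step's own sum, 15.9 kcal/mol, misses its barrier at B3LYP-D3(BJ)/def2-SVP by 0.6 kcal/mol: within the allowance.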